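Question: in the step `COC(=O)[C@@H]1c2c(N[C@H]1[C@@](OCC(F)(F)F)([O-:3])[NH2+:4]CCC)cc(cc2)Cl.c1[c:9]([nH:1]ccc1)=[O:7]>>c1c(Cl)cc2c(c1)[C@@H](C(=O)OC)[C@H]([C@@]([OH:3])([NH:4]CCC)OCC(F)(F)F)N2.c1[c:9]([OH:7])[n:1]ccc1`, what is the barrier, and how long are O3-H1 and N4-H4 at the saddle point?

Seeing only the structures, the forecaster thought that the separated charge pair on the tetrahedral carbon should be very unstable. The forecaster reasoned, mistakenly, that the trifluoroethoxy group and the neighbouring ammonium would temper the alkoxide only weakly, when in fact they lower its basicity markedly. From that premise it argued that O3 should remain far stronger as a base than N1 would be as an acid. The forecaster inferred that the reactants should hold H1 tightly against O3, and that H4 should be strongly bound to O7. It expected the whole change to be strongly downhill. The forecaster reasoned that the barrier should then come mostly from reorganising the ring of atoms that holds the two protons.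

For the transition state, the forecaster expected the most basic site O3 to capture H1 first. It reasoned that H1 should lie closer to O3 than to N1. The forecaster argued that growing anion character at O7 should pull H4 away from N4. The forecaster concluded that N4-H4 should be stretched clearly beyond its normal length.

The drawing shows what has to change. O3-H1 and H4-O7 form, while N4-H4 and N1-H1 break. In the substrate the formal charges stand on N4 and O3, and both atoms are joined to the same tetrahedral carbon. In the pyridone N1 bears H1 and O7 is joined to C9. In the products both formal charges are gone, O3 bears the former H1, O7 bears the former H4, and N1 bears no hydrogen.

As drawn, the step is a proton relay through 2-pyridone which converts a zwitterionic tetrahedral adduct into the neutral one. Both energies and geometries were obtained with OrbMol v2, which is a neural network potential. The zero is the reactant-side minimum, with gas-phase free energy (Grimme's treatment of low modes, 1 atm and 298 K), if nothing else is said; at the start of the path the molecules lie together as a single complex.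

The calculation gives this step a barrier of 2.4 kcal/mol. The blind guess of 3.0 kcal/mol for the barrier came out 0.6 kcal/mol too high. Beside that barrier stands a -1.5 kcal/mol reaction energy, between the minima at either end, the products lying together as one complex. At this level and between these minima, the step is less downhill than the forecaster expected. The path started from a single starting conformer.

Now the bonds, beginning on the side of the pyridone. The reactant shows an N1-H1 separation of 1.05 Å at the path's reactant end, and the saddle point shows an N1-H1 length of 1.36 Å at the saddle. The new bond at O7 appears as an H4-O7 distance of 1.45 Å at the saddle, and the product has an H4-O7 length of 1.00 Å at the product end of the path.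

Bond orders are Wiberg's, from GFN2-xTB. At the saddle point the two bonds to H1 carry a bond order of 0.51 for O3-H1 at the saddle and a bond order of 0.35 for N1-H1. The two bonds to H4 carry a bond order of 0.66 for N4-H4 and a bond order of 0.22 for H4-O7. The carbon-oxygen bond of the pyridone comes to a bond order of 1.37 for O7-C9.

Next comes the bond that forms at O3, where the optimised saddle point has an O3-H1 length of 1.14 Å at the saddle. The forecast of 1.12 Å for O3-H1 proved 0.02 Å too short. The product has an O3-H1 separation of 0.99 Å at the product end of the path.

The remaining bond is the one that breaks at N4. The reactant has N4-H4 of length 1.05 Å at the reactant end of the path, and the saddle point has N4-H4 measuring 1.12 Å at the saddle point. Concerning that bond, the guess of 1.22 Å for N4-H4 proved 0.10 Å too long. The potential mimics ωB97M-V with def2-TZVPD. A fit to DFT on steps of this kind lowered the energy of the saddle point by three tenths of a kcal/mol.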